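`C[C:3](O)=[C:6](C)C.N[CH:1]=[O:2]`

Which bonds are made, and which become single bonds, between C3, C6, C1 and O2 in `C[C:3](O)=[C:6](C)C.N[CH:1]=[O:2]>>C[C@@:3]1(O)[C@@H:1](N)[O:2][C:6]1(C)C`? This step is classed by the bonds that change in it: a carbon-carbon bond forms, a carbon-oxygen bond forms, a carbon-carbon double bond becomes a single bond and a carbon-oxygen double bond becomes a single bond; the other members are steps that start from two molecules, taken from a public data set and computed anew, that share this pattern. The sorting looks at the changing bonds and at which of them share an atom, at nothing beyond in the molecules; the members hold up to 10 non-hydrogen atoms.

What are the two molecules? One is an enol, and C3 and C6 are the two ends of its carbon-carbon double bond. C3 bears a hydroxyl group and a methyl group, and C6 bears two methyl groups. The other molecule is formamide. Its carbon, C1, bears an amino group and a hydrogen and is double-bonded to O2, which has no other bond.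

Which atom is joined to which? C3-C1 forms, linking the enol carbon that bears the hydroxyl group to the carbon of formamide. C6-O2 forms, linking the enol carbon that bears two methyl groups to the oxygen of formamide. In the same step C3-C6 drops to a single bond and C1-O2 drops to a single bond. At the saddle point the reacting atoms form a ring of four atoms.

What is new in the product? It is an oxetane, with a four-membered ring running C3, C1, O2, C6. O2 is the ring oxygen, and C3 and C1 are now stereocentres, each drawn with a defined configuration.

Measured from the separated molecules, the two barriers share one level, B3LYP-D3(BJ)/def2-SVP, which also gave geometries and harmonic frequencies; each gas counts as ideal, 1 atm, 298.15 K; in this class two molecules meet at the saddle point. From electronic to Gibbs free energy a barrier adds three changes: zero-point energy, thermal enthalpy, and entropy times minus the temperature. This step's barrier goes from 53.1 kcal/mol in electronic energy to 67.5 kcal/mol in free energy: by +14.4 kcal/mol. By itself the entropy term is +14.7 kcal/mol: two molecules that moved freely are one unit at the saddle point, and that motion is now vibration. 181 steps counted for the class: a median correction of +13.7 kcal/mol, four in five between +12.1 kcal/mol and +15.3 kcal/mol; this step's correction lies inside that range. A margin of 1.6 kcal/mol around the electronic barrier plus 13.7 kcal/mol took in at least four in five of these steps: keep it for a further step. For this step the sum is 66.8 kcal/mol, the computed barrier 67.5 kcal/mol: a gap of 0.7 kcal/mol, inside the margin.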